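`FC(F)(F)c1ccc(-c2cc[c:3]([N+:5]#[C-:6])cc2)cc1`

C3-C6 forms and C3-N5 breaks, and you read both changes off this reaction: `FC(F)(F)c1ccc(-c2cc[c:3]([N+:5]#[C-:6])cc2)cc1>>FC(F)(F)c1ccc(-c2cc[c:3]([C:6]#[N:5])cc2)cc1`. The step drawn here, read from left to right, is a rearrangement of an isocyanide to a nitrile.

What do you have on the left? A biphenyl: two benzene rings joined by a single bond between one ring carbon of each. One of these six-membered rings carries a trifluoromethyl group, para to that link, and this group takes no part in the change. The other ring holds the reacting carbon, C3, which also stands para to the link. What sits on C3? Its neighbours are two ring carbons and the nitrogen N5, and it bears no hydrogen. N5 is the nitrogen of the isocyanide group. It has two neighbours, C3 and C6, and a triple bond joins it to C6. As drawn, N5 carries a formal positive charge and C6 a formal negative charge. C6 is the terminal atom, with N5 as its one neighbour.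

How many atoms are involved, then? Three: C3, N5 and C6. C3-N5 breaks and C3-C6 forms, so one bond of each kind changes, and C3 is an end of both. The triple bond between N5 and C6 is drawn on both sides of the arrow. The two rings, the link between them and the trifluoromethyl group are also drawn alike on both sides. One molecule stands on the left and one on the right, and they are isomers, with the same atoms in each.

What is new on the right? The molecule is a nitrile: C3 now bears the cyano group through C6, N5 is the terminal atom, and the formal charges of the left side are gone.

Both barriers count from the reactant at its lowest located minimum, at B3LYP-D3(BJ)/def2-SVP, with geometries and harmonic frequencies of that level, as an ideal gas at 298.15 K and 1 atm; in this class one molecule passes through the saddle point. The Gibbs free energy of activation is the electronic barrier plus the changes in zero-point energy and thermal enthalpy, plus the entropy term, which is minus the temperature times the change in entropy. This reaction's barrier: 42.0 kcal/mol in electronic energy, 40.7 kcal/mol in free energy; the correction is -1.3 kcal/mol. In the 192 reactions counted for this class the median correction is -1.5 kcal/mol, four in five from -1.9 kcal/mol to -1.3 kcal/mol; here it lies at the upper end of that range. Among these reactions a correction of -1.5 kcal/mol brought the electronic barrier to the one in free energy, within a margin of 0.4 kcal/mol, in at least four cases in five. For this reaction the median correction gives 40.5 kcal/mol, the computed barrier 40.7 kcal/mol: a gap of 0.2 kcal/mol, inside the margin.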